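Which bonds have to be made and broken between the labelled atoms is read from the reaction as drawn: `CC(C)(C)[N+:4](=[CH2:1])[O-:6].Cl[C:2]#[CH:7]>>CC(C)(C)[N:4]1[CH2:1][CH:7]=[C:2](Cl)[O:6]1`. The step drawn here, read from left to right, is a 1,3-dipolar cycloaddition of a nitrone to an alkyne. Two bonds have to be made, C1-C7 and O6-C2, and neither of them exists in a starting molecule. As drawn, no bond breaks outright between the two sides of the arrow; the other changes are changes of order.

The nitrone brings three atoms to the reaction, in the chain C1, N4, O6. C1 is a methylene end, bearing two hydrogens and a double bond to N4. N4 carries a formal positive charge and a tert-butyl group, attached through the group's quaternary carbon. O6 is the other end of the chain, singly bonded to N4, and it carries a formal negative charge.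

The alkyne, chloroethyne, brings two atoms, joined by a triple bond: C2 bears the chlorine, and C7 bears one hydrogen. The drawn pairing joins C1 to C7 and O6 to C2, so the hydrogen-bearing carbon of the alkyne meets the methylene end of the nitrone, and the chlorine-bearing carbon meets the oxygen.

C1-N4 drops to a single bond. C7-C2 drops to a double bond. The bond N4-O6 is drawn single on both sides of the arrow. At the saddle point the reacting atoms C1, N4, O6, C2 and C7 form a ring of five atoms.

New in the product is a neutral ring of five atoms, closed by C1-C7 and O6-C2, with a double bond between C7 and C2; C2 now bears both the chlorine and O6, and N4 bears the tert-butyl group and no formal charge.

Both barriers count from the separated molecules, at B3LYP-D3(BJ)/def2-SVP, with geometries and harmonic frequencies of that level, as ideal gases at 298.15 K and 1 atm each; in this class two molecules meet at the saddle point. Added here are the changes in zero-point energy and thermal enthalpy and the entropy term, which is minus the temperature times the change in entropy. In electronic energy 7.6 kcal/mol, in free energy 19.6 kcal/mol: this reaction's correction comes to +12.0 kcal/mol. The entropy term alone comes to +11.6 kcal/mol: at the saddle point two molecules move as one unit, and free motion has turned into vibration. 201 reactions of the class are counted: their median correction is +13.1 kcal/mol, and four of five run from +12.0 kcal/mol to +14.2 kcal/mol; here it lies at the lower end of that range. What to try on a further reaction of the class: add 13.1 kcal/mol, allow a margin of 1.1 kcal/mol; at least four cases in five stayed inside that. 7.6 kcal/mol plus 13.1 kcal/mol makes 20.7 kcal/mol; computed: 19.6 kcal/mol; the gap, 1.1 kcal/mol, lies inside the margin.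

How often such an estimate holds was counted on some computed cases of the class; for further cases it may hold less often.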